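`CC(C)[C:1](C)=[C:5]=O.FC(F)(F)[CH:3]=[O:9]`

Start with what does not vary, and check it against the drawings. In both reactions the aldehyde `[O:9]=[CH:3]C(F)(F)F` meets a ketene. C1 of that ketene carries a methyl group, C5 carries the ketene oxygen, C3 is the aldehyde carbon bearing the trifluoromethyl group, and O9 is the aldehyde oxygen. In both, C1-C3 forms and C5-O9 forms, while C1-C5 drops to a single bond and C3-O9 drops to a single bond. Each product, `CC(C)[C@:1]1(C)[C:5](=O)[O:9][C@H:3]1C(F)(F)F` and `CO[C@@]1(C)C(=O)O[C@@H]1C(F)(F)F`, is drawn with a four-membered ring.

One thing differs: the other group on C1. The isopropyl member starts from `C[C:1](=[C:5]=O)C(C)C`, the methoxy member from `CO[C:1](C)=[C:5]=O`. That group stands directly on an atom that gains a bond, and C5 is the neighbour of that atom. What has to be known? How high is the barrier in each member? Does the exchange at C1 show in C1-C3 alone, or also in C5-O9? Where does the charge sit on the reacting atoms?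

What follows is electronic energy at ωB97M-V/def2-TZVP on geometries from B3LYP-D3(BJ)/def2-SVP in the gas phase wherever nothing else is named, with each barrier counted from the separated molecules. On the barrier itself, from the methoxy member to the isopropyl member the barrier in electronic energy above the separated molecules at ωB97M-V/def2-TZVP//B3LYP-D3(BJ)/def2-SVP in the gas phase goes up by 5.5 kcal/mol, from 13.0 kcal/mol to 18.5 kcal/mol. A second reading of the same two barriers comes from the method used for the geometries: the barrier in electronic energy above the separated molecules at B3LYP-D3(BJ)/def2-SVP in the gas phase for the isopropyl member, 16.3 kcal/mol, is higher than that for the methoxy member, 7.7 kcal/mol.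

What do the two saddle points look like? Bond orders are Wiberg bond orders in the IAO basis and charges are IAO charges, at B3LYP-D3(BJ)/def2-SVP. As for the place of each on the path, the transition state is early in both members. The group stands on C1. The bond to ask about next is C1-C3. In the optimised structures, C1-C3 at the transition state of the isopropyl member, 1.94 Å, is shorter than that bond at the transition state of the methoxy member, 2.20 Å. And how long is the other new bond, C5-O9? Here the calculation finds that C5-O9 at the transition state of the isopropyl member, 2.22 Å, is longer than that bond at the transition state of the methoxy member, 2.15 Å. Which of the two new bonds has come further in the isopropyl member? For that structure, at the transition state of the isopropyl member, C1-C3 is further along than C5-O9.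

Where does each reaction end? For the two closed rings, the reaction energy in electronic energy between the separate, relaxed molecules of the two sides at ωB97M-V/def2-TZVP//B3LYP-D3(BJ)/def2-SVP in the gas phase for the methoxy member, -48.7 kcal/mol, is lower than that for the isopropyl member, -42.2 kcal/mol.

Now the atoms, one at a time, beginning with the carbon that bears the group. What charge does it hold? In the computed structures, the charge on C1 at the transition state of the methoxy member, 0.09 e, is more positive than that at the transition state of the isopropyl member, -0.09 e. Its neighbour C5 is the carbon that meets O9, and there the charge on C5 at the transition state of the isopropyl member, 0.52 e, is more positive than that at the transition state of the methoxy member, 0.41 e. At the aldehyde carbon, the charge on C3 at the transition state of the methoxy member, 0.15 e, and that at the transition state of the isopropyl member, 0.15 e, are about the same. That leaves the aldehyde oxygen, where the charge on O9 at the transition state of the isopropyl member, -0.56 e, is more negative than that at the transition state of the methoxy member, -0.45 e. Does the charge on O9 go along with the barrier here? In this pair the lower barrier in electronic energy above the separated molecules at ωB97M-V/def2-TZVP//B3LYP-D3(BJ)/def2-SVP in the gas phase goes with the less negative charge on O9 at the transition state.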